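`COB(OC)[C:7]1=[CH:1][C@H:10]2[O:9][C:6](=O)[C@:8]1(Cl)[CH:5]=[CH:11]2>>O=[C:6]=[O:9].COB(OC)[c:7]1[c:8](Cl)[cH:5][cH:11][cH:10][cH:1]1`

`CC(C)(C)[C:7]1=[CH:1][C@@H:10]2[O:9][C:6](=O)[C@@:8]1(Cl)[CH:5]=[CH:11]2>>O=[C:6]=[O:9].CC(C)(C)[c:7]1[c:8](Cl)[cH:5][cH:11][cH:10][cH:1]1`

As drawn, from left to right, either reaction is a retro-Diels-Alder loss of carbon dioxide from the bicyclic adduct of a 2-pyrone and an alkyne.

Same in both reactions: the bicyclic core and everything that happens to it. C8 and C10 are the bridgeheads, and three two-atom bridges run between them: C7 and C1, joined by a double bond; C5 and C11, joined by a double bond; and C6 and O9, the lactone bridge, where C6 also carries a carbonyl oxygen. Any two bridges make a six-membered ring with the bridgeheads. C8 carries a chlorine, and C10, C1, C5 and C11 carry one hydrogen each.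

Two bonds break, C8-C6 and C10-O9, and no bond forms between atoms that were apart. O9-C6 rises to a double bond, and that unit leaves. The six carbons stay linked in the ring C7, C8, C5, C11, C10, C1, which ends up as a benzene ring.

The one change is the group on C7. In the dimethoxyboryl member, boron sits directly on C7 and bears two methoxy groups. In the tert-butyl member, a carbon with three methyl groups sits there. C7 is an end of neither breaking bond, but it is directly bonded to C8, an end of C8-C6. Both reactions give carbon dioxide and a chlorobenzene with the varied group on the ring carbon adjacent to the chlorine-bearing one.

The geometries come from B3LYP-D3(BJ)/def2-SVP for both kinds of energy, the harmonic frequencies from the same level; at 1.0 kcal/mol or less a gap counts as too close to call; every barrier below is computed at B3LYP-D3(BJ)/def2-SVP in the gas phase; the zero of both barriers is the reactant at its lowest located minimum; the free energies are for 298.15 K, each molecule taken as an ideal gas at 1 atm.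

In electronic energy, the dimethoxyboryl member has a barrier of 15.5 kcal/mol and the tert-butyl member one of 13.6 kcal/mol; between the two lies a gap of 1.9 kcal/mol, the tert-butyl member being the lower.

In free energy the barrier is 12.3 kcal/mol for the dimethoxyboryl member and 11.9 kcal/mol for the tert-butyl member; at 0.4 kcal/mol apart the two are too close to call.

Between electronic energy and free energy the two barriers move by -3.2 kcal/mol (the dimethoxyboryl member) and -1.7 kcal/mol (the tert-butyl member); the gap between the two, counted as the tert-butyl member's barrier less the dimethoxyboryl member's, changes from -1.9 kcal/mol to -0.4 kcal/mol, by 1.5 kcal/mol.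

Over 329 counted pairs, made of 247 reactions of this class, the median size of a barrier's move is 1.9 kcal/mol, that of a gap's move 0.2 kcal/mol; 0.4 kcal/mol or less is the move of eight gaps in ten; taken over the 129 pairs whose gap is called in electronic energy: the same order in free energy in 103, the other order in none, too close to call in 26; this pair is among those counted.

Where a further pair of the class comes in, the gap in electronic energy carries over to free energy as it is, within 0.4 kcal/mol in eight cases of ten; the barriers themselves move at least twice as far: 1.9 kcal/mol in the median against 0.2 kcal/mol; these numbers are on the change of the kind of energy alone, not on how true the harmonic treatment is.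

With 1.5 kcal/mol, the move of this pair's gap lies beyond the allowance of 0.4 kcal/mol; the tert-butyl member has the lower barrier in electronic energy; in free energy the two are too close to call.

How often such an estimate holds was counted on some computed cases of the class; for further cases it may hold less often.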